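Look at the two structures with me, with nothing else at hand. The forecaster thought, on seeing the three-membered ring beside the five-membered one, that a small ring should be eager to open. Here are the two structures: `N[C:4](=[O:8])[N:7]1N=[CH:9]1` and `N[c:4]1[o:8][cH:9]n[n:7]1`. You can read the rest off the drawing yourself. The reactant holds a ring of three atoms, and N7 of that ring carries a carbonyl group, C4 with O8, which in turn bears an amino group. The product is a ring of five atoms. What has to happen? C9-N7 breaks and C9-O8 forms, and the four reacting atoms make a ring of four at the transition state.

The forecaster reasoned that opening the three-membered ring and closing the five-membered one should release a great deal of energy. It reasoned that the amino group would push electron density toward O8, and that C9 would accept it readily. From such a release of energy the forecaster expected a transition state that comes early on the path. It therefore pictured the breaking bond as stretched only a little at the saddle point, and it expected the new bond to be still long there. And the height of the climb? The forecaster thought that an oxygen already held close by should help the opening. It also held that the old bond would have to give way in part while the new one had yet to pay anything back. It guessed a barrier of middling height on those grounds.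

Now to the calculation, and geometry comes ahead of energy. At the start it gives C9-N7 measuring 1.41 Å at the reactant end of the path. At the saddle point it gives 2.00 Å for C9-O8 and 1.91 Å for C9-N7 at the transition state. The ring closure ends with C9-O8 measuring 1.37 Å at the product end of the path.

How far has each bond come at that point? A convention is needed here: the charges are IAO charges and the bond orders are of Wiberg's kind, in the IAO basis, at B3LYP-D3(BJ)/def2-SVP. The calculation gives a bond order of 0.45 for C9-N7 at the transition state and a bond order of 0.29 for C9-O8. Counted as progress, C9-N7 has covered 58% of the way to its product bond order, while C9-O8 has covered 27% of the way to its product bond order. On the sequence, along the path C9-O8 lags behind C9-N7. The calculation also finds that the two forming and breaking bonds have made 42% of their change in bond order on average at the transition state. Does an intermediate appear anywhere? By the calculation, the path runs in one stage.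

Does charge build up on the reacting atoms? On the carbon the calculation puts 0.16 e on C9 at the reactant end of the path and 0.21 e on C9 at the transition state. On the oxygen it puts -0.49 e on O8 at the reactant end of the path and -0.50 e on O8 at the transition state.

Now you need energies, and with them a second convention: energies are given in electronic energy at ωB97M-V/def2-TZVP//B3LYP-D3(BJ)/def2-SVP in the gas phase, unless something else is named, and a barrier is counted from the minimum at the reactant end of the path. For the whole step the calculation gives a reaction energy of -41.5 kcal/mol in electronic energy between the minima at the two ends of the path at ωB97M-V/def2-TZVP//B3LYP-D3(BJ)/def2-SVP in the gas phase. How high is the climb? The calculation gives a 34.7 kcal/mol barrier in electronic energy above the minimum at the reactant end of the path at ωB97M-V/def2-TZVP//B3LYP-D3(BJ)/def2-SVP in the gas phase.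

That leaves the verdicts, which you can take one at a time. On the new bond, the blind forecast of 2.10 Å for C9-O8 at the transition state came out 0.10 Å too long, which counts as a hit. On the bond that opens, the forecast of 1.85 Å for C9-N7 came out 0.06 Å too short, which counts as a hit. On where the saddle point lies, the blind forecast that the transition state would be early does not hold: the saddle point is central. On the energy, the blind forecast of 21.0 kcal/mol for the barrier in electronic energy above the minimum at the reactant end of the path at ωB97M-V/def2-TZVP//B3LYP-D3(BJ)/def2-SVP in the gas phase came out 13.7 kcal/mol too low.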